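`F[C:7](F)(F)[N+:8]#[C-:2]>>F[C:7](F)(F)[C:2]#[N:8]`

`F[CH:7](F)[N+:8]#[C-:2]>>F[CH:7](F)[C:2]#[N:8]`

Each of the two reactions drawn here, read from left to right, is a rearrangement of an isocyanide to a nitrile.

The single change between the two structures is the group on N8: C7 carries three fluorines in the trifluoromethyl member, and two fluorines and a hydrogen in the difluoromethyl member. Each reactant is an isocyanide: C7 is bonded to N8, and N8 is triple-bonded to the terminal carbon C2. As drawn, N8 has a positive formal charge and C2 a negative one. In both reactions C7-C2 forms and C7-N8 breaks. C2-N8 is drawn as a triple bond on both sides of the arrow. The changed group sits right on a reacting atom: C7 is the carbon that trades its bond to N8 for a bond to C2, and the swapped fluorine or hydrogen is attached directly to C7. Both products are nitriles, with the intact group now on C2, N8 as the terminal atom, and no formal charges.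

The energies at both levels rest on the geometries optimised at B3LYP-D3(BJ)/def2-SVP; two barriers that lie 1.0 kcal/mol or less apart count as too close to call; the two barriers have one kind of zero: the reactant at its lowest located minimum; the numbers compared are electronic energies in the gas phase.

The barriers at B3LYP-D3(BJ)/def2-SVP are 54.0 kcal/mol for the trifluoromethyl member and 49.2 kcal/mol for the difluoromethyl member: the two lie 4.8 kcal/mol apart, and the difluoromethyl member has the lower barrier.

For the trifluoromethyl member the barrier at B3LYP-D3(BJ)/def2-TZVP is 49.9 kcal/mol, for the difluoromethyl member it is 45.6 kcal/mol: the two lie 4.3 kcal/mol apart, and the difluoromethyl member has the lower barrier.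

Between B3LYP-D3(BJ)/def2-SVP and B3LYP-D3(BJ)/def2-TZVP the two barriers move by -4.1 kcal/mol (the trifluoromethyl member) and -3.6 kcal/mol (the difluoromethyl member): the gap (the difluoromethyl member's barrier less the trifluoromethyl member's) goes from -4.8 kcal/mol to -4.3 kcal/mol and so moves by 0.5 kcal/mol.

Taking the counted pairs of the class together, 134 pairs of 132 reactions, by size, the median move is 2.8 kcal/mol for a barrier and 0.1 kcal/mol for a gap, and eight gaps of ten move by 0.2 kcal/mol or less; among the 17 pairs with a called gap at B3LYP-D3(BJ)/def2-SVP the order is the same at B3LYP-D3(BJ)/def2-TZVP for 12, the other way round for none and too close to call for 5; this pair is one of those counted.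

If a further pair of this class is in question, the gap at B3LYP-D3(BJ)/def2-SVP carries over to B3LYP-D3(BJ)/def2-TZVP as it is, within 0.2 kcal/mol in eight cases of ten; a single barrier is another matter: its median move, 2.8 kcal/mol, is at least twice the gap's, 0.1 kcal/mol; the 0.2 kcal/mol comes from the spread of the gaps' moves and holds nothing of the error of either level.

This pair's gap moves by 0.5 kcal/mol, beyond the 0.2 kcal/mol that eight of ten keep; and the order stands: the lower barrier is the difluoromethyl member's at B3LYP-D3(BJ)/def2-SVP and at B3LYP-D3(BJ)/def2-TZVP.

How often such an estimate holds was counted on some computed cases of the class; for further cases it may hold less often.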